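`c1ccc([N+:4](=[CH2:1])[O-:8])cc1.CC(=O)[C:2](C)=[CH2:9]`

We have two bonds to make on this board, C1-C2 and O8-C9, and the reaction as drawn carries them: `c1ccc([N+:4](=[CH2:1])[O-:8])cc1.CC(=O)[C:2](C)=[CH2:9]>>CC(=O)[C@:2]1(C)[CH2:1][N:4](c2ccccc2)[O:8][CH2:9]1`.

As drawn, from left to right, this step is a 1,3-dipolar cycloaddition of a nitrone to an alkene.

What gives way is a double bond in each partner: C1-N4 drops to a single bond, and C2-C9 drops to a single bond as well. Let us read the left side with care. In `c1ccc([N+:4](=[CH2:1])[O-:8])cc1` the methylene carbon C1 is double-bonded to N4, which carries a formal positive charge, the phenyl ring and O8, and O8 carries the formal negative charge. In `CC(=O)[C:2](C)=[CH2:9]` C2 bears a methyl group and the acetyl group and is double-bonded to the methylene end C9. On the right, `CC(=O)[C@:2]1(C)[CH2:1][N:4](c2ccccc2)[O:8][CH2:9]1` holds a ring of five atoms, running C1, N4, O8, C9, C2 and back to C1, with the phenyl ring on N4 and with the methyl and acetyl groups on C2. The transition state we follow is exo, with the acetyl carbonyl group s-trans to the C2-C9 double bond.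

Three things stay open for us: where the transition state lies, how high it stands, and how the two new bonds move relative to each other. We fix our terms now. What follows is electronic energy at B3LYP-D3(BJ)/def2-SVP in the gas phase, with each barrier counted from the complex of the two partners, wherever nothing else is named. By bond order is meant the Wiberg bond order in the IAO basis, by charge the IAO charge.

We begin our walk along the path with the distances C1-C2 and O8-C9. 24% of the way along the stretch of the path in which the bonds change, the electronic energy at B3LYP-D3(BJ)/def2-SVP in the gas phase lies 7.6 kcal/mol above the complex of the two partners; C1-C2 measures 2.62 Å (bond order 0.09), O8-C9 measures 2.35 Å (0.13).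

Where does the transition state lie? The transition state is reached at 53% of the stretch of the path in which the bonds change. How far have C1-C2 and O8-C9 come at that point? Early or late is judged here by the bond orders: on average the two forming bonds have come 38% of their way at the transition state (early under 40%, late over 60%), which makes it early; the place on the way, in per cent of the stretch, is a second measure. And how high does the transition state stand? The calculation gives a barrier that comes to 12.7 kcal/mol in electronic energy above the complex of the two partners at B3LYP-D3(BJ)/def2-SVP in the gas phase. Beside it we set a barrier that comes to 15.7 kcal/mol in electronic energy above the complex of the two partners at ωB97M-V/def2-TZVP//B3LYP-D3(BJ)/def2-SVP in the gas phase.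

Do C1-C2 and O8-C9 change one after the other, or as a pair? Along the path O8-C9 and C1-C2 change together. The path runs in one stage.

Now we look again at the distances C1-C2 and O8-C9. 74% of the way along the stretch of the path in which the bonds change, the electronic energy at B3LYP-D3(BJ)/def2-SVP in the gas phase lies 6.2 kcal/mol above the complex of the two partners; C1-C2 measures 1.97 Å (bond order 0.64), O8-C9 measures 1.79 Å (0.68).

From the point at 74% of that stretch the energy has 27.6 kcal/mol yet to fall to the minimum at the product end of the path. For the whole step we write down a reaction energy that comes to -21.4 kcal/mol in electronic energy between the minima at the two ends of the path at B3LYP-D3(BJ)/def2-SVP in the gas phase.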